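The bonds to be made and broken in `COC(OC)c1ccc(-[c:4]2[n:1][s:3][c:5](=O)[o:6]2)s1>>COC(OC)c1ccc([C:4]#[N+:1][S-:3])s1.O=[C:5]=[O:6]` are four: C4-O6 and S3-C5 break, while C4-N1 and C5-O6 stay in place and change their order. As drawn, from left to right, this step is a loss of carbon dioxide from a 1,3,4-oxathiazol-2-one to a nitrile sulfide. The reactant is a neutral five-membered heterocycle whose ring runs from C4 through N1, S3, C5 and O6 back to C4. C5 is the carbonyl carbon of this ring: it carries an exocyclic oxygen and is bonded to S3 and O6 within the ring. C4 stands between N1 and O6 and bears the sole substituent of the heterocycle, a thiophene ring joined through one of the two carbons next to the thiophene sulfur. The other carbon next to that sulfur carries a dimethyl acetal group, a carbon with one hydrogen and two methoxy groups. N1, S3 and O6 bear no substituent.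

Breaking S3-C5 detaches C5 from the sulfur. Breaking C4-O6 detaches O6 from C4. These two cuts divide the ring into two fragments. C5 departs with O6 and the exocyclic oxygen as carbon dioxide, while C4, N1 and S3 remain as a chain on the thiophene. C5-O6 rises to a double bond, so C5 ends with a double bond to each of its two oxygens. C4-N1 is drawn as a triple bond in the nitrile sulfide. That chain carries formal charges: a positive one on N1 and a negative one on S3. The bond between nitrogen and sulfur stays as a connection in the same step. The thiophene, its bond to C4 and the acetal group pass through the step as drawn, and one molecule becomes two.

At B3LYP-D3(BJ)/def2-SVP in the gas phase: electronic energies, counted from the minimum at the reactant end of the path; a bond's progress is the share made of its change in Wiberg bond order between the path's two ends. The barrier comes to 33.4 kcal/mol, the reaction energy to +7.7 kcal/mol. The saddle point in numbers: C4-O6 2.04 Å (bond order 0.27) and S3-C5 2.19 Å (bond order 0.53). At the saddle point the two breaking bonds have come 62% of their way on the mean; its class, 144 steps computed alike, has a median of 62%, with eight of ten from 61% to 62%: this step lies at the upper edge of that span, within a point of its end. Halved at the median of their reaction energies, +8.4 kcal/mol, these steps show a median of 62% at the saddle points of the less uphill half and of 62% in the other half: within a point of each other: in this class the two halves do not part; this step is of the less uphill half. Three classes, computed alike and ordered by their median reaction energies, each with that median and, behind it, the median of how far the bonds have come at its saddle points: 78 steps of the kind a Diels-Alder reaction with an alkyne as the dienophile: -54.9 kcal/mol, 29%; 397 steps of the kind a 1,3-dipolar cycloaddition of a nitrone to an alkene: -20.2 kcal/mol, 39%; this step's own class, 144 steps: +8.4 kcal/mol, 62%. In 100 of every 100 steps of this step's class the bond that stands in C4-O6's place is further along at the saddle point than the one in S3-C5's, in 0 the other way round; in 0 the two are level or no call can be made; in this step C4-O6 is the further along. Eight of ten or more of the steps of this step's class keep within one point of its median; allow for as much on a next step of the class. On the same geometries the more reliable ωB97M-V/def2-TZVP gives this step a barrier of 41.5 kcal/mol and a reaction energy of +17.5 kcal/mol. At ωB97M-V/def2-TZVP the median reaction energy for this step's class would be about +17 kcal/mol in place of +8.4 kcal/mol.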